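On the left of `COC(OC)[CH2:5][CH2:6][Se@:8](C)=[O:2]>>COC(OC)[CH:5]=[CH2:6].C[Se:8][OH:2]`, C5 is bonded to the carbon that bears two methoxy groups, and its neighbour C6 is bonded to Se8, which bears a methyl group and O2. The step drawn here, read from left to right, is a selenoxide syn elimination. The reactant `COC([CH2:5][CH2:6][Se@:8](C)=[O:2])OC` is a methyl selenoxide with a two-carbon chain running from selenium to a dimethyl acetal carbon; C5 and C6 each carry two hydrogens as drawn, and H5 is one of those on C5. Se8 is drawn as a stereocentre. H5 passes from C5 to O2: the H5-C5 bond breaks and the H5-O2 bond forms. The C6-Se8 bond breaks as well, and the selenium unit leaves the chain. C5-C6 rises to a double bond, which gives the alkene `[CH2:6]=[CH:5]C(OC)OC`, a vinyl group on the acetal carbon. The other product, `C[Se:8][OH:2]`, holds the methyl group and a hydroxyl group on selenium, with O2 now between Se8 and H5. The selenium-oxygen link is drawn double on the left and single on the right. All barriers rest on electronic energies from B3LYP-D3(BJ)/def2-SVP; barriers are heights above the reactant at its lowest located minimum; a solvent model enters by single points alone, on the geometries optimised in the gas phase. In a conductor-like polarizable continuum model of acetonitrile this step's barrier is 21.4 kcal/mol; in the SMD (solvation model based on density) continuum model of acetonitrile it is 21.2 kcal/mol, and the shift is -0.2 kcal/mol. In the class as counted, 148 steps, a median shift of -0.4 kcal/mol is found, and a span of -0.7 kcal/mol to -0.1 kcal/mol for eight of ten; this step, itself counted, lies within that span. For a further step that belongs to this class, take 0.4 kcal/mol off the value in the conductor-like model of acetonitrile, and the result estimates that step's barrier in the SMD model of acetonitrile; the margin on that is 0.3 kcal/mol (so far does the span reach from its median); no error of a continuum model is in that margin, only the spread of the shift; at 0.3 kcal/mol the margin is over half of the median's 0.4 kcal/mol: the rule says which way the barrier shifts rather than how far. This step's barrier by the rule is 21.4 kcal/mol less 0.4 kcal/mol, which is 21.0 kcal/mol; computed in the SMD model of acetonitrile, the barrier is 21.2 kcal/mol; the gap, 0.2 kcal/mol, lies inside the margin; the barrier in the conductor-like model of acetonitrile, left as it is, lies just as far from the value computed in the SMD model of acetonitrile, 0.2 kcal/mol.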